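Reacting atoms first, in `C[N+:7](C)([C@@H:6](c1ccccc1F)[CH:5]=[CH2:8])[O-:9]>>C[N:7](C)[O:9][CH2:8]/[CH:5]=[CH:6]/c1ccccc1F`: N7 carries two methyl groups and O9, and the drawing puts a formal plus charge on N7 and a formal minus charge on O9. The fourth group on N7 is C6, a stereocentre that holds one hydrogen, a phenyl ring with fluorine on the ring carbon next to the attachment point, and a vinyl group. That vinyl group is C5, with its one hydrogen, double-bonded to C8, a terminal methylene end. The step drawn here, read from left to right, is a [2,3]-Meisenheimer rearrangement of an allylic amine oxide. C8-O9 forms and C6-N7 breaks. In the same step, C8-C5 drops to a single bond and C5-C6 rises to a double bond. What is new in `C[N:7](C)[O:9][CH2:8]/[CH:5]=[CH:6]/c1ccccc1F`: O9 now bridges N7 and C8, and neither N7 nor O9 carries a formal charge. C8 is a methylene carbon bearing O9, and C6 is an alkene carbon bearing one hydrogen and the fluorinated ring, with the new double bond drawn trans. Gas phase, electronic energies, barriers from the reactant at its lowest located minimum; the geometries come from B3LYP-D3(BJ)/def2-SVP. The barrier of this step: 15.4 kcal/mol at M06-2X/def2-TZVP; 15.7 kcal/mol at ωB97M-V/def2-TZVP; the move, +0.3 kcal/mol. Its class, 33 steps computed alike, has a median of -1.5 kcal/mol for that change, with eight of ten from -1.9 kcal/mol to +0.2 kcal/mol: this step lies over the upper end of that span. The class's median move, -1.5 kcal/mol, is smaller than the allowance, so it is the allowance that counts; what carries over to a next step computed alike is the barrier at M06-2X/def2-TZVP plus the class's median, with an allowance of 1.7 kcal/mol, as an estimate of the barrier at ωB97M-V/def2-TZVP: in the class itself that held for eight of ten or more of the steps. Left as it stands, this step's 15.4 kcal/mol at M06-2X/def2-TZVP lies 0.3 kcal/mol from its barrier at ωB97M-V/def2-TZVP; adding the median gives 13.9 kcal/mol and leaves 1.8 kcal/mol: outside the allowance; for this one step adding the median widens the miss. This step belongs to the 33 steps counted.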